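The groups at the reacting atoms can be read off the reaction as drawn, `[CH:6]#[N+:8][O-:9].CC(C)C(=O)[CH:7]=[CH2:3]>>CC(C)C(=O)[C@@H:7]1[CH:6]=[N:8][O:9][CH2:3]1`. As drawn, from left to right, this step is a 1,3-dipolar cycloaddition of a nitrile oxide to an alkene. The left-hand molecule, `[CH:6]#[N+:8][O-:9]`, is a chain of three heavy atoms, C6, N8 and O9. C6 bears one hydrogen and no other group, and a triple bond joins it to N8. N8 carries a formal positive charge and the terminal atom O9 a formal negative charge, and the molecule as a whole is neutral. Its partner, `[CH2:3]=[CH:7]C(=O)C(C)C`, is a ketone whose carbonyl carbon bears an isopropyl group on one side and a vinyl group on the other. Within the vinyl group, C7 is the inner carbon, bearing one hydrogen and the carbonyl group. C3 is the methylene end, with two hydrogens and no substituent. A double bond joins C7 to C3, and the carbonyl group and the isopropyl group stand outside the list of bonds that change. Two bonds form between the molecules. C6-C7 is the new bond from the carbon end of the nitrile oxide to the alkene carbon that bears the carbonyl group. O9-C3 is the new bond from the oxygen end to the methylene end. In the same step C6-N8 drops to a double bond and C7-C3 drops to a single bond, and no bond breaks in the drawn scheme. The product, `CC(C)C(=O)[C@@H:7]1[CH:6]=[N:8][O:9][CH2:3]1`, holds a new ring of five atoms, in which oxygen and nitrogen are neighbours. N8 and O9 carry no formal charge there. C6 keeps its hydrogen, C3 is a ring methylene bound to O9, and C7 is a stereocentre as drawn, bearing one hydrogen and the isopropyl ketone group outside the ring. In this class two molecules meet at the saddle point; level, geometries and harmonic frequencies: B3LYP-D3(BJ)/def2-SVP; ideal gases, 298.15 K, 1 atm each; barriers count from the separated molecules. Added here are the changes in zero-point energy and thermal enthalpy and the entropy term, which is minus the temperature times the change in entropy. This reaction's barrier: 8.3 kcal/mol in electronic energy, 20.9 kcal/mol in free energy; the correction is +12.6 kcal/mol. By itself the entropy term is +12.1 kcal/mol: two molecules that moved freely are one unit at the saddle point, and that motion is now vibration. 1,460 reactions counted for the class: a median correction of +13.2 kcal/mol, four in five between +11.6 kcal/mol and +14.5 kcal/mol; here it lies inside that range. For a further reaction of the class: its electronic barrier plus 13.2 kcal/mol, margin 1.6 kcal/mol: enough in at least four of five counted reactions. 8.3 kcal/mol plus 13.2 kcal/mol makes 21.5 kcal/mol; computed: 20.9 kcal/mol; the gap, 0.6 kcal/mol, lies inside the margin.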